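How high is the barrier of this step in each of two kinds of calculation, and what do I allow for on a next step of its class?

Look at the groups on the reacting atoms as drawn in `CC(=O)[CH:3]=[N+:5]=[N-:4].CO[C:2](C)=[CH2:7]>>CO[C@@:2]1(C)[N:4]=[N:5][C@H:3](C(C)=O)[CH2:7]1`: C3 carries an acetyl group and one hydrogen, C2 carries a methoxy group and a methyl group, and C7 carries two hydrogens.

The step drawn here, read from left to right, is a 1,3-dipolar cycloaddition of a diazo compound to an alkene.

Let us take the two molecules in turn. The diazo compound holds a chain of three reacting atoms: C3 is doubly bonded to N5, and N5 is doubly bonded to N4, the end of the chain. N5 bears a formal positive charge and N4 a formal negative charge. The alkene has its double bond between C2 and C7, which makes C7 a methylene end.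

Now the bonds. Two bonds form: C3-C7 joins the carbon of the diazo compound to the methylene end of the alkene, and N4-C2 joins the end nitrogen to the carbon that bears the methoxy group. C3-N5 drops to a single bond. C7-C2 drops to a single bond. N5-N4 is drawn as a double bond on both sides of the arrow. At the saddle point the reacting atoms form a ring of five atoms, and the carbonyl of the acetyl group there is s-trans to the C3-N5 bond.

The product, `CO[C@:2]1(C)[CH2:7][C@@H:3](C(C)=O)[N:5]=[N:4]1`, has a new ring through C2, N4, N5, C3 and C7, and it carries no formal charges. C2 now bears the methoxy group, the methyl group, N4 and C7, while C3 bears the acetyl group, one hydrogen, N5 and C7.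

Gas phase, electronic energies, barriers from the separated molecules; the geometries come from B3LYP-D3(BJ)/def2-SVP.

The barrier of this step: 28.9 kcal/mol at B3LYP/def2-SVP; 21.1 kcal/mol at B3LYP-D3(BJ)/def2-SVP; the move, -7.8 kcal/mol.

The class's own record, 633 steps computed alike: a median move of -8.4 kcal/mol, eight of ten from -10.2 kcal/mol to -6.8 kcal/mol: this step lies inside that span.

A next step of this class computed alike: its barrier at B3LYP/def2-SVP plus the class's median, give or take 1.8 kcal/mol, is what to expect at B3LYP-D3(BJ)/def2-SVP: it held in eight of ten or more of these steps.

Held against this step: the sum, 20.5 kcal/mol, lies 0.6 kcal/mol from the barrier at B3LYP-D3(BJ)/def2-SVP, 21.1 kcal/mol: inside the allowance.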